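Start with the groups you can read off the drawing: `C=[C:6]1[O:3][C:2](=O)[C@@:4]1(C)c1ccccn1>>C=[C:6]=[C:4](C)c1ccccn1.O=[C:2]=[O:3]`. As drawn, from left to right, this step is a loss of carbon dioxide from a 4-alkylidene beta-lactone to an allene. What sits at the reacting atoms? C4 carries a methyl group and a pyridine ring, attached through the ring carbon next to the nitrogen, and it is a stereocentre with four different substituents. C2 is the carbonyl carbon of the lactone, with its exocyclic oxygen. C6 bears the exocyclic methylene group, and O3 links C2 to C6. Now count the ring for yourself: C2, O3, C6 and C4 make a four-membered ring, with C4 bonded to both C2 and C6. Which bonds have to go? C4-C2 breaks and O3-C6 breaks, and that opens the ring at two opposite sides. What do you get? C4-C6 rises to a double bond, which gives C6 a double bond to each neighbour in the allene `C=C=C(C)c1ccccn1`. C2-O3 rises to a double bond as well, and C2, now with two double bonds to oxygen, leaves as carbon dioxide, `O=C=O`.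

Gas phase, electronic energies, barriers from the reactant at its lowest located minimum; the geometries come from B3LYP-D3(BJ)/def2-SVP. From B3LYP/def2-SVP to B3LYP-D3(BJ)/def2-SVP this step's barrier goes from 48.3 kcal/mol to 47.6 kcal/mol: by -0.7 kcal/mol. Over 60 steps of the class, computed alike, that change has a median of -0.8 kcal/mol; its middle eight tenths run from -1.4 kcal/mol to -0.4 kcal/mol: this step lies inside that span. Take the barrier at B3LYP/def2-SVP of a next step computed alike and add the median of its class; the barrier at B3LYP-D3(BJ)/def2-SVP should lie within 0.6 kcal/mol of that: of the steps counted, eight of ten or more bear that out. This step's own barriers, 48.3 kcal/mol at B3LYP/def2-SVP and 47.6 kcal/mol at B3LYP-D3(BJ)/def2-SVP, differ by 0.7 kcal/mol; the sum with the median, 47.5 kcal/mol, is 0.1 kcal/mol off, within the allowance. This step is itself among the 60 steps counted.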